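Let us start with what you can read off the drawing of `[H]/N=[C:5](\C)[CH:10](/[CH:7]=[CH:6]\[NH2:4])[NH2:1]`. C10 is the crossroads of this molecule: it carries the amino group N1, it is bonded to the imine carbon C5, and it is bonded to C7. What sits on C5? A methyl group and the imine nitrogen. C7 is double-bonded to C6, and C6 bears the amino nitrogen N4, one of whose hydrogens is H4.

Now look at the products, `[H]/[N:4]=[CH:6]/[CH:7]=[CH:10]\[NH2:1]` and `[H]/N=[CH:5]\C`. Which bonds are gone? C5-C10 breaks, and the molecule falls into two fragments; N4-H4 breaks as well. Which bond is new? C5-H4 forms, and the hydrogen ends up on the imine carbon of the departing fragment. In the other fragment the double bonds move along the chain: C6-N4 rises to a double bond, C6-C7 drops to a single bond, and C7-C10 rises to a double bond. N1 stays on C10 as an amino group throughout.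

How do these atoms arrange themselves at the saddle point? Follow H4, N4, C6, C7, C10 and C5 round: these six reacting atoms form a ring there, and N1 stands outside it.

What remains open is a matter of energy. How high is the barrier for this fragmentation? And how does the number depend on the level at which you ask for it? You need a convention for that. Throughout, the level is B3LYP-D3(BJ)/def2-SVP in the gas phase and the energies are given in electronic energy, unless something else is named; a barrier is counted from the minimum at the reactant end of the path.

For the fragmentation the calculation gives a barrier in electronic energy above the minimum at the reactant end of the path at B3LYP-D3(BJ)/def2-SVP in the gas phase that comes to 49.9 kcal/mol. On the way from reactant to products you find a reaction energy in electronic energy between the minima at the two ends of the path at B3LYP-D3(BJ)/def2-SVP in the gas phase that comes to 3.4 kcal/mol.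

Now take the other levels one by one. Begin with the next of kin by name, where the result is a barrier in electronic energy above the minimum at the reactant end of the path at B3LYP/def2-SVP//B3LYP-D3(BJ)/def2-SVP in the gas phase that comes to 50.1 kcal/mol. As for the shift, set against B3LYP-D3(BJ)/def2-SVP, B3LYP/def2-SVP//B3LYP-D3(BJ)/def2-SVP moves the barrier, counted from the minimum at the reactant end of the path, by 0.2 kcal/mol, which counts as about the same, both in electronic energy in the gas phase. The reaction energy there is a reaction energy in electronic energy between the minima at the two ends of the path at B3LYP/def2-SVP//B3LYP-D3(BJ)/def2-SVP in the gas phase that comes to -1.1 kcal/mol.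

What does the next level say? You get a barrier in electronic energy above the minimum at the reactant end of the path at M06-2X/def2-TZVP//B3LYP-D3(BJ)/def2-SVP in the gas phase that comes to 58.0 kcal/mol. Set against B3LYP-D3(BJ)/def2-SVP, M06-2X/def2-TZVP//B3LYP-D3(BJ)/def2-SVP raises the barrier, counted from the minimum at the reactant end of the path, by 8.1 kcal/mol, both in electronic energy in the gas phase. Alongside it stands a reaction energy in electronic energy between the minima at the two ends of the path at M06-2X/def2-TZVP//B3LYP-D3(BJ)/def2-SVP in the gas phase that comes to 8.3 kcal/mol.

One level is left, and it yields a barrier in electronic energy above the minimum at the reactant end of the path at ωB97M-V/def2-TZVP//B3LYP-D3(BJ)/def2-SVP in the gas phase that comes to 58.5 kcal/mol. Its companion is a reaction energy in electronic energy between the minima at the two ends of the path at ωB97M-V/def2-TZVP//B3LYP-D3(BJ)/def2-SVP in the gas phase that comes to 7.7 kcal/mol. Set against B3LYP-D3(BJ)/def2-SVP, ωB97M-V/def2-TZVP//B3LYP-D3(BJ)/def2-SVP raises the barrier, counted from the minimum at the reactant end of the path, by 8.6 kcal/mol, both in electronic energy in the gas phase.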